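The bonds to make and to break go by the atom labels in `[CH2:9]=[O+:6][O-:8].c1cc([CH:1]=[CH2:2])co1>>c1cc([C@H:1]2[CH2:9][O:6][O:8][CH2:2]2)co1`. The step drawn here, read from left to right, is a 1,3-dipolar cycloaddition of a carbonyl oxide to an alkene. Two bonds are new on the product side: C9-C1 joins the carbon end of the carbonyl oxide to the vinyl carbon on the furan ring, and O8-C2 joins its oxygen end to the vinyl terminus. No drawn bond is gone outright: C9-O6 drops to a single bond, and C1-C2 drops to a single bond. Two molecules stand on the left. The carbonyl oxide is a chain of three heavy atoms, C9, O6 and O8, with two hydrogens on C9, a formal plus charge on O6 and a formal minus charge on O8. Its partner is a furan with a vinyl group on a beta ring carbon; C1 carries one hydrogen and C2 carries two. One molecule stands on the right: a neutral five-membered ring running C1, C9, O6, O8, C2 and back to C1, with its two oxygens side by side. The furan ring hangs on C1, which also keeps one hydrogen and is not a stereocentre: its stereo mark arises only from the atom labels. Each reaction energy is taken between the separate, relaxed molecules of the two sides; one set of geometries, optimised at B3LYP-D3(BJ)/def2-SVP, serves both levels; the comparison is of electronic energies in the gas phase. The reaction energy of this step is -59.3 kcal/mol at B3LYP/def2-SVP, -64.0 kcal/mol at B3LYP-D3(BJ)/def2-SVP; that is a shift of -4.7 kcal/mol. Over 241 counted steps of this class, the median shift is -5.2 kcal/mol and eight of ten fall between -6.5 kcal/mol and -4.5 kcal/mol; this step is among those counted and lies inside that span. For a further step in this class, its reaction energy at B3LYP/def2-SVP less 5.2 kcal/mol stands for the one at B3LYP-D3(BJ)/def2-SVP; the margin is 1.3 kcal/mol, as far as that span reaches from the median; it is the shift's spread that the margin measures: how near either level comes to the true value is another matter. On this step: -59.3 kcal/mol less 5.2 kcal/mol gives -64.5 kcal/mol; the value computed at B3LYP-D3(BJ)/def2-SVP is -64.0 kcal/mol, a gap of 0.5 kcal/mol, inside the margin.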